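`O=C[C@@H]1C[C@@H:6]1[OH:3]`

The bonds change inside a ring of four atoms: C6, H6, H3 and O3. In the reactant `O=C[C@@H]1C[C@@H:6]1[OH:3]` three of its sides are already bonds, C6-H6, O3-C6 and O3-H3; the fourth side, between H6 and H3, is open. C6 is also a member of the three-membered carbon ring, whose neighbouring carbon carries the aldehyde group.

The products are `[H][H]` and `O=C[C@@H]1C[C:6]1=[O:3]`. Reading one side against the other, C6-H6 breaks, O3-H3 breaks, and H3-H6 forms as the bond of the departing hydrogen molecule. O3-C6 rises to a double bond, which turns the alcohol carbon into the carbonyl carbon of a ketone within the small ring. The aldehyde group and the other ring atoms are drawn alike on both sides.

Three things are open. Where on the path does the transition state lie? How far has each of the three bonds to hydrogen come there? How high is the barrier?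

Two conventions are needed for what comes next. For everything said about how far a bond has changed, the bond orders are of Wiberg's kind, in the IAO basis. For the energies, the level is B3LYP-D3(BJ)/def2-SVP in the gas phase and the energies are given in electronic energy, unless something else is named; a barrier is counted from the minimum at the reactant end of the path.

Do the changes come in separate episodes or as a single event? The calculation finds that along the path the bonds change in one stage.

Where does the top of the path lie? The thing to look at there is the four-membered ring itself, with both hydrogen atoms held between their old partners and each other: 43% into the stretch of the path in which the bonds change, the electronic energy at B3LYP-D3(BJ)/def2-SVP in the gas phase stands at 96.6 kcal/mol above the minimum at the reactant end of the path; H3-H6 is 0.99 Å long (bond order 0.27), C6-H6 is 1.44 Å long (0.38), O3-H3 is 1.42 Å long (0.15).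

What kind of transition state is that? Computed progress gives the verdict: judged by how far the bond changes have come, the transition state is central.

How does the new bond stand against the two old ones at that point? For the oxygen side, at the transition state, O3-H3 is further along than H3-H6. For the carbon side, at the transition state, H3-H6 is less advanced than C6-H6.

At which place on the path does each bond pass its midpoint? In the computed bond orders, O3-H3 is half changed at 27% of the stretch of the path in which the bonds change, and C6-H6 is half changed at 38% of that stretch. For the bond between the two hydrogen atoms, H3-H6 is half changed at 56% of that stretch.

How high is the barrier? The path's own top corresponds to a barrier of 96.6 kcal/mol in electronic energy above the minimum at the reactant end of the path at B3LYP-D3(BJ)/def2-SVP in the gas phase. A single-point energy on the same geometries yields a barrier of 99.2 kcal/mol in electronic energy above the minimum at the reactant end of the path at ωB97M-V/def2-TZVP//B3LYP-D3(BJ)/def2-SVP in the gas phase.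

What remains is the product end. The thing to look at now is the distance of the hydrogen pair from C6 and from O3, and what is left of the old bond orders: 98% into the stretch of the path in which the bonds change, the electronic energy at B3LYP-D3(BJ)/def2-SVP in the gas phase stands at 56.9 kcal/mol above the minimum at the reactant end of the path; H3-H6 is 0.77 Å long (bond order 0.87), C6-H6 is 1.97 Å long (0.03), O3-H3 is 2.01 Å long (0.00).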